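`O=[c:5]1[o:4][n:8][c:3](-[c:7]2ccccc2Cc2ccccc2)[o:6]1>>O=[C:5]=[O:4].c1ccc(Cc2cccc[c:7]2[N:8]=[C:3]=[O:6])cc1`

`O=Cc1cccc[c:7]1-[c:3]1[n:8][o:4][c:5](=O)[o:6]1>>O=Cc1cccc[c:7]1[N:8]=[C:3]=[O:6].O=[C:5]=[O:4]`

Taken from left to right as drawn, the one reaction is a loss of carbon dioxide from a dioxazolone to an isocyanate (the Lossen type) and so is the other.

In both the benzyl member and the formyl member, the left-hand side is one molecule: a five-membered dioxazolone ring with a carbonyl oxygen on one ring carbon and a benzene ring on the other. The ring runs from C3 through N8, O4, C5 and O6 back to C3, and C7 is the carbon of the benzene ring attached to C3. The right-hand side of each member is two molecules: carbon dioxide, made up of C5, O4 and the carbonyl oxygen, and an aryl isocyanate, in which C7 carries N8 and the chain N8, C3, O6 ends in O6. The bond C7-N8 forms. C7-C3, N8-O4 and C5-O6 break, and the dioxazolone ring is gone. C3-O6 rises to a double bond, and O4-C5 rises to a double bond. The one group changed is the substituent on the benzene ring: the benzyl member has a benzyl group there, a methylene carbon that carries a phenyl ring, and the formyl member has a formyl group. In each member the group stands on the ring carbon next to C7, on the left-hand side and on the right-hand side alike. It is bonded to none of C3, N8, O4, C5 or O6.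

At neither level is a structure relaxed again: reactants and products stand as optimised at B3LYP-D3(BJ)/def2-SVP; for both members the reaction energy is taken between the separate, relaxed molecules of the two sides, right-hand side less left-hand side; which member has the lower, that is the more negative, reaction energy is said only for differences above 1.0 kcal/mol; gas phase and electronic energy are common to the four reaction energies.

The benzyl member has a reaction energy of -42.9 kcal/mol at B3LYP-D3(BJ)/def2-SVP, the formyl member one of -46.5 kcal/mol: a difference of 3.6 kcal/mol, and the formyl member lies lower.

At B3LYP-D3(BJ)/def2-TZVP the reaction energy of the benzyl member is -46.5 kcal/mol and that of the formyl member -50.2 kcal/mol; the formyl member's reaction energy is the lower of the two, by 3.7 kcal/mol.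

The difference, the formyl member's reaction energy less the benzyl member's, is itself a reaction energy: that of a formal exchange, the formyl member's reaction run forwards and the benzyl member's run backwards.

From B3LYP-D3(BJ)/def2-SVP to B3LYP-D3(BJ)/def2-TZVP, -3.6 kcal/mol is the shift of the benzyl member's reaction energy and -3.7 kcal/mol that of the formyl member's; the difference between the two changes by 0.1 kcal/mol, from -3.6 kcal/mol to -3.7 kcal/mol.

For this class the count runs over 269 pairs, which draw on 190 reactions: a reaction energy shifts by 3.8 kcal/mol in the median, a difference by 0.1 kcal/mol (sizes only); eight in ten differences change by 0.3 kcal/mol at most; of 104 pairs with a lower member at B3LYP-D3(BJ)/def2-SVP, that member is still the lower at B3LYP-D3(BJ)/def2-TZVP in 101, the other one in none, and the call is too close in 3; this pair was itself counted.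

If a further pair from the class is to be judged, the difference at B3LYP-D3(BJ)/def2-TZVP can be put equal to the one at B3LYP-D3(BJ)/def2-SVP, a rule that is off by 0.3 kcal/mol or less eight times out of ten; of the 104 ranked pairs the ranking survives in 101; the 0.1 kcal/mol of a difference compares with 3.8 kcal/mol for a reaction energy on its own: at least double; what is measured is the change of level, not the error of either level.

The rule, applied to this pair, misses by 0.1 kcal/mol, within the 0.3 kcal/mol allowed; at B3LYP-D3(BJ)/def2-SVP as at B3LYP-D3(BJ)/def2-TZVP, the lower reaction energy belongs to the formyl member.

How often such an estimate holds was counted on some computed cases of the class; for further cases it may hold less often.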